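At the reactant end of the path, before any bond has started to change, there is a single molecule, `O=[C:6]1[CH2:1][CH:3]=[C:2](C(F)(F)F)[C@H:4](c2ccccc2)[O:9]1`. The step as drawn takes it to two products: `O=[C:6]1[CH2:1][CH:3]=[C:2](C(F)(F)F)[C@H:4](c2ccccc2)[O:9]1>>O=[C:6]=[O:9].FC(F)(F)/[C:2]([CH:3]=[CH2:1])=[CH:4]/c1ccccc1`. As drawn, from left to right, this step is a retro-hetero-Diels-Alder loss of carbon dioxide from a 3,6-dihydro-2-pyranone to a diene.

Reading the labels round the ring of the reactant gives six atoms: C6, C1, C3, C2, C4 and O9, and O9 is bonded back to C6. C6 is a carbonyl carbon, with a double bond to an unlabelled oxygen and a single bond to O9, so the ring holds an ester group. C1 is a methylene carbon between C6 and C3. C3 carries one hydrogen and is joined by the ring's double bond to C2. C2 bears the trifluoromethyl group. C4, the one stereocentre of the molecule, bears a phenyl group and one hydrogen, and it is bonded to C2 and to O9.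

Two bonds of this ring break: C1-C6 and C4-O9. With both gone, the ring has come apart into a fragment of three atoms, C6 with O9 and the carbonyl oxygen, and a chain of four carbons, C1, C3, C2 and C4. The fragment is carbon dioxide, `O=[C:6]=[O:9]`, and the chain is the diene `[CH2:1]=[CH:3]/[C:2](=[CH:4]\c1ccccc1)C(F)(F)F`. No new bond joins atoms that were apart in the reactant. The other changes are changes of order: C1-C3 rises to a double bond, C2-C4 rises to a double bond, and O9-C6 rises to a double bond, while C3-C2 drops to a single bond.

The groups at the reacting atoms stay where they stand. The carbon end of C1-C6 is the methylene carbon C1, which becomes the methylene end of the diene. The carbon end of C4-O9 is C4, which still carries its phenyl group and its hydrogen in the diene. The trifluoromethyl group stays on C2, the atom next to C4, and in the diene C2 is bonded to C3 and C4.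

How far have the two breaking bonds come at the saddle point, and where does this step stand among others of its class?

Energies are electronic, at B3LYP-D3(BJ)/def2-SVP in the gas phase, counted from the minimum at the reactant end of the path; how far a bond has come means the share made of its change in Wiberg bond order between the path's two ends. The step has a barrier of 39.0 kcal/mol and a reaction energy of -0.8 kcal/mol. The saddle point in numbers: C1-C6 1.82 Å (bond order 0.56) and C4-O9 2.23 Å (bond order 0.23). The 409 steps of its class, computed alike, have a median of 53% for how far the two breaking bonds have come at the saddle point, and eight of ten lie between 50% and 56%; here it is 58% on the mean: this step lies over the upper end of that span. Of these steps the half with a reaction energy of -0.4 kcal/mol or under has its saddle points at a median of 53%, the other half at 54%: within a point of each other: in this class the two halves do not part; this step is of the half with the lower reaction energies. Its class beside two others computed alike, in the order of their median reaction energies; each gives that median and the median of how far the bonds have come at the saddle points: a diimide reduction of an alkene, 222 steps: -71.4 kcal/mol, 21%; a Wolff rearrangement, 90 steps: -23.2 kcal/mol, 40%; this step's class, 409 steps: -0.4 kcal/mol, 53%. Of every 100 steps of this step's class 0 have the bond in C1-C6's place further along at the saddle point, 100 the one in C4-O9's place, and in 0 the two are level or no call can be made; in this step C4-O9 is the further along. Eight of ten or more of the steps of this step's class keep within 3 points of its median; allow for as much on a next step of the class. B3LYP-D3(BJ)/def2-SVP puts this step's barrier too low: on the same geometries ωB97M-V/def2-TZVP gives 46.3 kcal/mol. At ωB97M-V/def2-TZVP the median reaction energy for the Wolff rearrangement would be about -33 kcal/mol in place of -23.2 kcal/mol.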